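In the reaction `CC(=O)/[CH:7]=[CH:9]/[CH:5]=[CH2:6].c1coc(C[CH:4]=[O:3])n1>>CC(=O)[C@H:7]1[CH:9]=[CH:5][CH2:6][O:3][C@H:4]1Cc1ncco1`, the aldehyde `[O:3]=[CH:4]Cc1ncco1` meets the diene `[CH2:6]=[CH:5]/[CH:9]=[CH:7]/C(C)=O`, and the drawing shows at once which groups stand on the reacting atoms. C4, the carbonyl carbon of the aldehyde, carries a hydrogen and a methylene link to a five-membered ring that holds one oxygen and one nitrogen. O3, the carbonyl oxygen, carries no other group. On the diene, C6 is a bare methylene end, and C7, at the opposite end of the chain of four carbons, carries the acetyl group. Between them stand C9 and C5, each with a single hydrogen.

The series keeps this aldehyde and this chain and varies the group on C7: the diene `[CH2:6]=[CH:5]/[CH:9]=[CH:7]/COC` bears methoxymethyl, the diene `[CH2:6]=[CH:5]/[CH:9]=[CH:7]/c1ccco1` bears 2-furyl, and the diene `[CH2:6]=[CH:5]/[CH:9]=[CH:7]/C` bears methyl. In every member two bonds form, C7-C4 and C6-O3, and they close a ring of six atoms: C7, C9, C5, C6, O3 and C4. As drawn, C7-C9 drops to a single bond, C5-C6 drops to a single bond, C4-O3 drops to a single bond, and C9-C5 rises to a double bond. The product of the acetyl member is `CC(=O)[C@H:7]1[CH:9]=[CH:5][CH2:6][O:3][C@H:4]1Cc1ncco1`, and the other members give the same ring with their own group. The varied group therefore sits directly on a reacting atom, and in the product it stands on the ring atom next to C4, the carbon with the methylene link.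

The atom that ties the group to C7 sorts the members into two pairs as drawn. In the acetyl member and the 2-furyl member this linking atom carries a double bond: it is a carbonyl carbon in the first and a ring carbon in the second. In the methoxymethyl member and the methyl member the linking atom carries four single bonds, and the methoxymethyl group then continues through an oxygen to a methyl end. How high is the barrier for each of the four groups? Which other quantity changes from member to member along with it?

The energies come in here. Unless something else is named, barriers are counted from the separated molecules and given in electronic energy, in the gas phase, at ωB97M-V/def2-TZVP//B3LYP-D3(BJ)/def2-SVP. The barrier in electronic energy above the separated molecules at ωB97M-V/def2-TZVP//B3LYP-D3(BJ)/def2-SVP in the gas phase for the acetyl member, 22.0 kcal/mol, and that for the methoxymethyl member, 21.1 kcal/mol, are about the same. The remaining two members also stand side by side: the barrier in electronic energy above the separated molecules at ωB97M-V/def2-TZVP//B3LYP-D3(BJ)/def2-SVP in the gas phase for the 2-furyl member, 22.9 kcal/mol, and that for the methyl member, 22.9 kcal/mol, are about the same. Across the four groups the calculation has a range of 1.8 kcal/mol between the lowest and the highest value of the barrier in electronic energy above the separated molecules at ωB97M-V/def2-TZVP//B3LYP-D3(BJ)/def2-SVP in the gas phase in the series.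

The reaction energy is the next quantity to ask about: what does closing the ring give in each member? In rising order of the reaction energy in electronic energy between the separate, relaxed molecules of the two sides at ωB97M-V/def2-TZVP//B3LYP-D3(BJ)/def2-SVP in the gas phase: the methoxymethyl member, -30.5 kcal/mol; the methyl member, -28.0 kcal/mol; the 2-furyl member, -26.4 kcal/mol, and the acetyl member, -26.0 kcal/mol, about the same.

How long is the forming bond between the oxygen and the methylene end at the saddle point? In rising order of the length of C6-O3 at the transition state: the acetyl member, 1.91 Å, and the 2-furyl member, 1.92 Å, about the same; the methoxymethyl member, 1.96 Å; the methyl member, 2.00 Å.

Bond orders and charges come next. Charges are IAO charges and bond orders are Wiberg bond orders in the IAO basis, at B3LYP-D3(BJ)/def2-SVP. How far have the two new bonds come at the saddle point? On average the two forming bonds stand at 45% of their change in bond order at the transition state of the acetyl member, and on average the two forming bonds stand at 44% of their change in bond order at the transition state of the methoxymethyl member. For the other two groups, on average the two forming bonds stand at 46% of their change in bond order at the transition state of the 2-furyl member, and on average the two forming bonds stand at 44% of their change in bond order at the transition state of the methyl member. As for the place of the saddle point along the path, the transition state is central in all four members. The acetyl member allows a direct look at the two bonds: C6-O3 and C7-C4 are about equally far along at the transition state of the acetyl member.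

How evenly do the two bonds change across the series? The pair whose linking atom carries a double bond has a synchronicity of 1.00 at the transition state of the acetyl member and a synchronicity of 0.99 at the transition state of the 2-furyl member. The pair whose linking atom carries four single bonds has a synchronicity of 0.94 at the transition state of the methoxymethyl member and a synchronicity of 0.90 at the transition state of the methyl member.

The charges remain, read at the two carbon ends of the diene and taken pair by pair. The atom that bears the group shows a charge of -0.21 e on C7 at the transition state of the acetyl member and a charge of -0.17 e on C7 at the transition state of the 2-furyl member in the pair with the double bond on the linking atom. In the pair with four single bonds on the linking atom, it shows a charge of -0.15 e on C7 at the transition state of the methoxymethyl member and a charge of -0.13 e on C7 at the transition state of the methyl member. The bare methylene end, which takes up the oxygen, shows a charge of -0.10 e on C6 at the transition state of the acetyl member and a charge of -0.12 e on C6 at the transition state of the 2-furyl member in the first pair. In the second pair it shows a charge of -0.12 e on C6 at the transition state of the methoxymethyl member and a charge of -0.13 e on C6 at the transition state of the methyl member.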